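Take a look at this step with me: `FC(F)(F)[C:6](=[NH:7])[O:3][CH2:4]/[CH:2]=[CH:5]/c1cccc(Cl)c1>>FC(F)(F)[C:6]([NH:7][C@@H:5](c1cccc(Cl)c1)[CH:2]=[CH2:4])=[O:3]`. What can you read off the drawing? On the left, C6 carries the trifluoromethyl group, a double bond to N7 and a single bond to O3. O3 is bonded to the methylene carbon C4, C4 is bonded to C2, and C2 has a double bond to C5. C5 bears the chlorophenyl ring. Which bonds have to change? N7-C5 forms and O3-C4 breaks. C6-O3 rises to a double bond, and N7-C6 drops to a single bond. C4-C2 rises to a double bond, and C2-C5 drops to a single bond. At the saddle point the reacting atoms form a ring of six atoms, a chair. As drawn, from left to right, this step is a [3,3]-sigmatropic rearrangement of an allylic imidate to an amide (the Overman type).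

So how high is the barrier? And does your answer stay put when you change the kind of energy, the level or the medium? Let us fix our starting point. The setting, unless another is named: electronic energy, ωB97M-V/def2-TZVP//B3LYP-D3(BJ)/def2-SVP, the gas phase, with a barrier measured from the reactant at its lowest located minimum. For this step the calculation finds a barrier of 36.4 kcal/mol at ωB97M-V/def2-TZVP//B3LYP-D3(BJ)/def2-SVP in the gas phase, in electronic energy, above the reactant at its lowest located minimum.

Now walk through the kinds of energy. Bring in zero-point energy and you have a barrier of 34.9 kcal/mol at ωB97M-V/def2-TZVP//B3LYP-D3(BJ)/def2-SVP in the gas phase, in electronic energy with zero-point energy, above the reactant at its lowest located minimum. With enthalpy, you are looking at a barrier of 34.5 kcal/mol at ωB97M-V/def2-TZVP//B3LYP-D3(BJ)/def2-SVP in the gas phase, in enthalpy, above the reactant at its lowest located minimum. What is the free energy of activation? It is the quantity that enters the rate constant of the step, taken as the difference between the transition state and the reactant. Here the saddle point stands at a barrier of 36.7 kcal/mol at ωB97M-V/def2-TZVP//B3LYP-D3(BJ)/def2-SVP in the gas phase, in free energy (harmonic, 1 atm), above the reactant at its lowest located minimum. Change the standard state and you read a barrier of 36.7 kcal/mol at ωB97M-V/def2-TZVP//B3LYP-D3(BJ)/def2-SVP in the gas phase, in free energy (harmonic, 1 M), above the reactant at its lowest located minimum. What about the low modes? Treated the other way, they give a barrier of 36.0 kcal/mol at ωB97M-V/def2-TZVP//B3LYP-D3(BJ)/def2-SVP in the gas phase, in free energy (low modes after Grimme, 1 atm), above the reactant at its lowest located minimum. With the standard state changed as well, you arrive at a barrier of 36.0 kcal/mol at ωB97M-V/def2-TZVP//B3LYP-D3(BJ)/def2-SVP in the gas phase, in free energy (low modes after Grimme, 1 M), above the reactant at its lowest located minimum.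

Next, keep the geometries and change the level. With the saddle point and the minima on both sides kept as optimised at B3LYP-D3(BJ)/def2-SVP, the barrier in electronic energy above the reactant at its lowest located minimum in the gas phase comes to 31.5 kcal/mol at B3LYP-D3(BJ)/def2-SVP, 29.5 kcal/mol at B3LYP-D3(BJ)/6-31G(d), 39.3 kcal/mol at M06-2X/def2-TZVP, 36.9 kcal/mol at ωB97X-D/def2-TZVP and 36.4 kcal/mol at ωB97M-V/def2-TZVP. How far does each level stand from the one that made the geometries? With B3LYP-D3(BJ)/def2-SVP as the reference, B3LYP-D3(BJ)/6-31G(d)//B3LYP-D3(BJ)/def2-SVP gives a barrier, counted from the reactant at its lowest located minimum, that is 2.0 kcal/mol lower, in electronic energy in the gas phase. Then, with B3LYP-D3(BJ)/def2-SVP as the reference, ωB97X-D/def2-TZVP//B3LYP-D3(BJ)/def2-SVP gives a barrier, counted from the reactant at its lowest located minimum, that is 5.4 kcal/mol higher, in electronic energy in the gas phase. And finally, with B3LYP-D3(BJ)/def2-SVP as the reference, M06-2X/def2-TZVP//B3LYP-D3(BJ)/def2-SVP gives a barrier, counted from the reactant at its lowest located minimum, that is 7.8 kcal/mol higher, in electronic energy in the gas phase.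

Last comes the surrounding medium. For the polar solvent on our list, going from the gas phase to a conductor-like polarizable continuum model of acetonitrile at B3LYP-D3(BJ)/def2-SVP, in electronic energy, lowers the barrier, counted from the reactant at its lowest located minimum, by 3.1 kcal/mol, and going from the gas phase to the SMD (solvation model based on density) continuum model of acetonitrile at B3LYP-D3(BJ)/def2-SVP, in electronic energy, lowers the barrier, counted from the reactant at its lowest located minimum, by 2.9 kcal/mol. For the other solvent, going from the gas phase to a conductor-like polarizable continuum model of toluene at B3LYP-D3(BJ)/def2-SVP, in electronic energy, lowers the barrier, counted from the reactant at its lowest located minimum, by 1.6 kcal/mol, and going from the gas phase to the SMD (solvation model based on density) continuum model of toluene at B3LYP-D3(BJ)/def2-SVP, in electronic energy, lowers the barrier, counted from the reactant at its lowest located minimum, by 1.3 kcal/mol.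

Where does the step lead you?

The step shows a -19.8 kcal/mol reaction energy at B3LYP-D3(BJ)/def2-SVP in the gas phase, in electronic energy, between the minima at the two ends of the path. It ends with a -20.2 kcal/mol reaction energy at ωB97M-V/def2-TZVP//B3LYP-D3(BJ)/def2-SVP in the gas phase, in electronic energy, between the minima at the two ends of the path.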